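`[CH:6](=[C:3](\[C:7]([NH:1][c:4]1nc(n([C@@H]2O[C@H](C)[C@@H](O[C@H]3O[C@H](C)[C@H]([C@H](O)[C@H]3O)N(C)C)CC2)cc1)=O)=[O:2])C)/C`

The part that moves is the C7-N1 bond, with carbonyl carbon C7 on the acyl side and N1 on the ring side.

`[CH:6](=[C:3](\[C:7]([NH:1][c:4]1nc(n([C@@H]2O[C@H](C)[C@@H](O[C@H]3O[C@H](C)[C@H]([C@H](O)[C@H]3O)N(C)C)CC2)cc1)=O)=[O:2])C)/C`

No bond forms or breaks: this is a turn about the bond from carbon to nitrogen of an N-aryl amide. Reading outward from the axis, C7 holds O2 and C3, and C3 carries a methyl group and the alkene to C6, while N1 holds H1 and ring carbon C4. The geometries and energies are those of OrbMol v2, which is a neural network potential.

The forecaster started from the amide link, reasoning that turning C7-N1 broke the overlap of the nitrogen lone pair with the carbonyl. The start looked like the disfavoured cis amide, with H1 beside O2 and C4 pressed against the acyl side near C3 and its methyl group, so the forecaster pictured a twisted acyl group and a start already strained. The end looked like the usual arrangement, with the ring hydrogen beside C4 touching O2 and N1-H1 lying near the ring nitrogen lone pair, and that put the end below the start. The forecaster judged the barrier modest, as the electron-poor ring pulled the N1 lone pair into itself, weakening the amide resonance, and the nitrogen kept much of its stabilisation at the saddle through conjugation with the ring. The alkene on C3 also donated into the carbonyl, and the strained start took off a little more. At the saddle the forecaster saw the lone pair perpendicular to the carbonyl system, N1 slightly pyramidal, and C7-N1 stretched almost to a single bond.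

Now for the calculation. The scale is gas-phase electronic energy, from the first minimum. The path climbs over a 6.2 kcal/mol barrier. A single initial conformer lies behind the barrier. The end lies 4.7 kcal/mol below the start, and that leaves a barrier of 10.9 kcal/mol for the way back.

On to the geometry. The side of O2 is held by H1 at the outset and by C4 at the finish. The torsion O2-C7-N1-H1 passes from about 15° at the outset to 76° at the top and to about 170° at the finish. The torsion angle O2-C7-N1-C4 runs from about -155° at the outset to -70° at the top and to about -5° at the finish. At the top H1 and C4 straddle the carbonyl plane and lean toward O2. At the outset C7-N1 is 1.39 Å, at the top 1.44 Å, at the finish 1.38 Å. At the top the sum of the three bond angles at N1 comes to about 350°; it is 359° at the outset and 360° at the finish. C3-C7 turns as well on the way: the departure from flat about C3-C7 moves from about 45° at the outset to about 5° at the top and to about 35° at the finish. At the top C7-C3 is 1.48 Å; it is 1.50 Å at the outset and 1.50 Å at the finish. Just one of the two ways over the top was computed.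

Time to grade the forecast, with one note on the yardstick first. The potential approximates ωB97M-V/def2-TZVPD. The forecast of 11.0 kcal/mol for the barrier was 4.8 kcal/mol too high. The guess of -4.5 kcal/mol for the end minus the start proved 0.2 kcal/mol too high. The forecast of 1.44 Å for the axis at the transition state met the computed value.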